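What exactly is meant by "the barrier" of this step, and how high is it?

Let us begin with the structures: `CC(C)[N:7]=[N+:9]=[N-:2].O=[N+]([O-])[C:6]1=[CH:8]CCC1>>CC(C)[N:7]1[N:9]=[N:2][C@H:8]2CCC[C@@:6]12[N+](=O)[O-]`. C6 bears the nitro group and C8 bears one hydrogen, and both carbons belong to a five-membered ring. N7 bears the isopropyl group, and N2 is the free end of the azide. The step drawn here, read from left to right, is a 1,3-dipolar cycloaddition of an azide to an alkene. Two bonds form, N7-C6 and N2-C8, and C6-C8 and N7-N9 drop to single bonds.

The forecaster reasoned that the nitro group drained density from the double bond and made C8 the electrophilic site. It mistook N2 for the more nucleophilic end of the dipole, which in an azide is the substituted nitrogen, here N7. The nitro group should also lower the lowest empty orbital of the alkene and bring the barrier down. The fully substituted carbon at C6 and the trisubstituted double bond should work against this. The forecaster reasoned that turning one azide pi bond and the alkene pi bond into two sigma bonds would be downhill. It expected the lost conjugation of the nitro group to take some of that back.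

Now for figures. Throughout, here the level is ωB97M-V/def2-TZVP//B3LYP-D3(BJ)/def2-SVP in the gas phase, energies are told in electronic energy and a barrier is measured from the separated molecules, save where something else is named. The calculation places the saddle point at a barrier of 14.9 kcal/mol at ωB97M-V/def2-TZVP//B3LYP-D3(BJ)/def2-SVP in the gas phase, in electronic energy, above the separated molecules. On the height of this climb: the blind forecast of 18.0 kcal/mol for the barrier in electronic energy above the separated molecules at ωB97M-V/def2-TZVP//B3LYP-D3(BJ)/def2-SVP in the gas phase turned out 3.1 kcal/mol too high.

That bare figure is only the first kind of energy. Zero-point energy comes next, with a barrier of 16.2 kcal/mol at ωB97M-V/def2-TZVP//B3LYP-D3(BJ)/def2-SVP in the gas phase, in electronic energy with zero-point energy, above the separated molecules. The enthalpy of activation is the enthalpy difference between the transition state and the reactants: electronic energy plus zero-point and thermal energy plus the pressure-volume term. Here the step has a barrier of 15.5 kcal/mol at ωB97M-V/def2-TZVP//B3LYP-D3(BJ)/def2-SVP in the gas phase, in enthalpy, above the separated molecules. Free energy brings a barrier of 30.1 kcal/mol at ωB97M-V/def2-TZVP//B3LYP-D3(BJ)/def2-SVP in the gas phase, in free energy (harmonic, 1 atm), above the separated molecules. The treatment of the low modes yields a barrier of 30.4 kcal/mol at ωB97M-V/def2-TZVP//B3LYP-D3(BJ)/def2-SVP in the gas phase, in free energy (low modes after Grimme, 1 atm), above the separated molecules. A switch of standard state yields a barrier of 28.2 kcal/mol at ωB97M-V/def2-TZVP//B3LYP-D3(BJ)/def2-SVP in the gas phase, in free energy (harmonic, 1 M), above the separated molecules. With both changes the step has a barrier of 28.5 kcal/mol at ωB97M-V/def2-TZVP//B3LYP-D3(BJ)/def2-SVP in the gas phase, in free energy (low modes after Grimme, 1 M), above the separated molecules.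

So far every count began at the separated molecules. The other starting point is the complex that the two partners form. From there the saddle point stands at a barrier of 21.5 kcal/mol at ωB97M-V/def2-TZVP//B3LYP-D3(BJ)/def2-SVP in the gas phase, in electronic energy, above the complex of the two partners. The same complex also gives a barrier of 25.2 kcal/mol at ωB97M-V/def2-TZVP//B3LYP-D3(BJ)/def2-SVP in the gas phase, in free energy (harmonic, 1 atm), above the complex of the two partners.

One more figure sets the two zeros side by side. Counted from the complex of the two partners the barrier in electronic energy at B3LYP-D3(BJ)/def2-SVP in the gas phase is 9.9 kcal/mol higher than counted from the separated molecules. One caution: in a basis of this size each partner borrows the other's basis functions once the two are close, which lowers the complex and the transition state by a few kcal/mol against the separated molecules (basis-set superposition).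

Now to where the step leads. The path ends with a -27.8 kcal/mol reaction energy at ωB97M-V/def2-TZVP//B3LYP-D3(BJ)/def2-SVP in the gas phase, in electronic energy, between the minima at the two ends of the path. It also carries a -22.3 kcal/mol reaction energy at B3LYP-D3(BJ)/def2-SVP in the gas phase, in electronic energy, between the minima at the two ends of the path. The step has a -34.4 kcal/mol reaction energy at ωB97M-V/def2-TZVP//B3LYP-D3(BJ)/def2-SVP in the gas phase, in electronic energy, between the separate, relaxed molecules of the two sides. The blind forecast of -30.0 kcal/mol for the reaction energy in electronic energy between the separate, relaxed molecules of the two sides at ωB97M-V/def2-TZVP//B3LYP-D3(BJ)/def2-SVP in the gas phase turned out 4.4 kcal/mol too high.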